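`C[C:4](=O)[NH2:8].C=[C:7]1N[C:1]1=C`

Student: How high is the barrier of this step, and how does the number depend on the level at which it is evaluated?

Tutor: Begin with the ring of atoms in which the bonds change. At the saddle point the reacting atoms C4, N8, C7 and C1 form a ring of four atoms. To see how it arises, read the structures. The amide `C[C:4](=O)[NH2:8]` holds its carbonyl carbon C4 bonded to the amino nitrogen N8. The partner `C=[C:7]1N[C:1]1=C` is a three-membered ring of two carbons and one nitrogen, and each ring carbon carries a methylene group outside the ring. C7 and C1 are those two ring carbons, bonded to each other. In this step C4-N8 breaks and C7-C1 breaks, while C4-C1 forms and N8-C7 forms. So the acetyl group ends on C1, the amino group ends on C7, and the small ring is opened into the chain `C=[C:7](N[C:1](=C)[C:4](C)=O)[NH2:8]`, in which the former ring nitrogen still links C7 and C1.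

Two bonds break and two bonds form within one step. How high is the saddle point, and what does each level make of it? One convention comes in here: unless something else is named, an energy here is an electronic energy at B3LYP-D3(BJ)/def2-SVP in the gas phase, and a barrier is counted from the separated molecules. The saddle point and the minima on both sides were optimised at B3LYP-D3(BJ)/def2-SVP, and every other level is a single point on those structures.

Computed in this way, the barrier in electronic energy above the separated molecules in the gas phase, always with the saddle point and the minima on both sides as optimised at B3LYP-D3(BJ)/def2-SVP, comes to 57.9 kcal/mol at B3LYP-D3(BJ)/def2-SVP, 65.1 kcal/mol at B3LYP/def2-SVP, 62.0 kcal/mol at M06-2X/def2-TZVP and 61.2 kcal/mol at ωB97M-V/def2-TZVP.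

Now the differences against the geometry's own level, in the same order. With the same basis set, going from B3LYP-D3(BJ)/def2-SVP to B3LYP/def2-SVP//B3LYP-D3(BJ)/def2-SVP, in electronic energy in the gas phase, raises the barrier, counted from the separated molecules, by 7.2 kcal/mol. For the next level, going from B3LYP-D3(BJ)/def2-SVP to M06-2X/def2-TZVP//B3LYP-D3(BJ)/def2-SVP, in electronic energy in the gas phase, raises the barrier, counted from the separated molecules, by 4.1 kcal/mol. Finally, going from B3LYP-D3(BJ)/def2-SVP to ωB97M-V/def2-TZVP//B3LYP-D3(BJ)/def2-SVP, in electronic energy in the gas phase, raises the barrier, counted from the separated molecules, by 3.3 kcal/mol.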